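`C[Si](C)(C)c1ccc(-[c:3]2[n:8][s:2][c:1](=O)[o:9]2)s1`

What exactly changes in this ring when it comes apart, and what barrier does the step have?

Start with the bonds that have to break, C3-O9 and S2-C1, and find them in the reaction as drawn: `C[Si](C)(C)c1ccc(-[c:3]2[n:8][s:2][c:1](=O)[o:9]2)s1>>C[Si](C)(C)c1ccc([C:3]#[N+:8][S-:2])s1.O=[C:1]=[O:9]`. The step drawn here, read from left to right, is a loss of carbon dioxide from a 1,3,4-oxathiazol-2-one to a nitrile sulfide.

Take the left side patiently. The reactant has two rings joined by a single bond. One is a thiophene. Its sulfur has a carbon neighbour on each side: one of these carbons carries a trimethylsilyl group, and the other carries the second ring. That second ring is a five-membered heterocycle, and it holds all the labelled atoms. Walk round it. C3, the carbon joined to the thiophene, is bonded to N8 and to O9. N8 is bonded to S2, S2 is bonded to C1, and C1 closes the ring through O9. C1 also carries a carbonyl oxygen outside the ring. The thiophene and its silyl group stand in none of the bonds that change.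

Both breaking bonds are ring bonds, so the ring opens at two places and gives two molecules. No bond forms between atoms that were apart. Two bonds change order instead: C3-N8, written as a double bond in the ring, is a triple bond on the right, and C1-O9 rises to a double bond. On the right, C3 bears the thiophene and N8, N8 bears a formal positive charge, and S2 is a terminal atom with a formal negative charge. C1 leaves as carbon dioxide, doubly bonded to O9 and to the former carbonyl oxygen.

Geometries from B3LYP-D3(BJ)/def2-SVP; on them electronic energies in the gas phase, barriers from the reactant at its lowest located minimum. -0.5 kcal/mol: by so much this step's barrier moves from B3LYP-D3(BJ)/def2-SVP, 33.3 kcal/mol, to B3LYP-D3(BJ)/def2-TZVP, 32.8 kcal/mol. That move has a median of -0.6 kcal/mol in its class (170 steps computed alike) and runs from -1.0 kcal/mol to -0.3 kcal/mol in eight of ten: this step lies inside that span. In eight of ten or more of these steps the class's median, added to the barrier at B3LYP-D3(BJ)/def2-SVP, gave the barrier at B3LYP-D3(BJ)/def2-TZVP to within 0.4 kcal/mol: on a next step of the class computed alike allow for that much. For this step the sum is 32.7 kcal/mol and the barrier at B3LYP-D3(BJ)/def2-TZVP 32.8 kcal/mol: 0.1 kcal/mol apart, within the allowance; with nothing added the two barriers lie 0.5 kcal/mol apart; this step is itself among the 170 steps counted. On the same geometries the more reliable ωB97M-V/def2-TZVP gives this step a barrier of 41.4 kcal/mol.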